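On the side of `CC(C)(C)C=[C:6]=[O:2]`, tert-butylketene, the reacting atoms are C6, the central carbon of the ketene, and O2, the oxygen doubly bonded to it. Next to C6 stands the end carbon of this ketene, which carries a hydrogen atom and a tert-butyl group. The other molecule, `C[C:1](F)=[C:8]=O`, is also a ketene. Its end carbon, C1, carries a methyl group and a fluorine atom, and its central carbon, C8, carries an oxygen atom that takes no direct part in the ring closure. Labelled in full, the reaction is `CC(C)(C)C=[C:6]=[O:2].C[C:1](F)=[C:8]=O>>CC(C)(C)/C=[C:6]1\[O:2][C:8](=O)[C@@:1]1(C)F`.

Two bonds form between the molecules. C1-C6 joins the end carbon of the fluorinated ketene to the central carbon of tert-butylketene, and C8-O2 joins the central carbon of the fluorinated ketene to the oxygen of tert-butylketene. In the same step, C1-C8 drops to a single bond and C6-O2 drops to a single bond.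

The product, `CC(C)(C)/C=[C:6]1\[O:2][C:8](=O)[C@@:1]1(C)F`, contains a four-membered ring of three carbons and one oxygen. Around this ring the atoms run from C6 to O2, on to C8, on to C1 and back to C6. C8 is now a ring carbonyl carbon, bonded to O2 and C1 and doubly bonded to its own oxygen. C6 stands in the ring and keeps its double bond to the neighbouring carbon, which lies outside the ring and still carries the hydrogen atom and the tert-butyl group. C1 is a ring carbon with four different neighbours: C6, C8, the methyl group and the fluorine atom. It is drawn as a stereocentre with a defined configuration.

This reaction's class has a card, which rests on 30 reactions of our own computing; each is, as drawn, a [2+2] cycloaddition of two ketenes to a 4-alkylidene beta-lactone (the diketene type), and has a path that joins its two ends; all of them pair ketene or a monosubstituted ketene with a disubstituted ketene, come from parent structures in which the group on the end carbon of one ketene and the second group, beside methyl, on the end carbon of the other are varied, and have 11 to 14 non-hydrogen atoms in all. The level is ωB97M-V/def2-TZVP//B3LYP-D3(BJ)/def2-SVP in the gas phase, the energies are electronic, and a barrier counts from the separated molecules. On the card the middle eight tenths of the barriers run from 10.9 kcal/mol to 21.1 kcal/mol, around a median of 16.6 kcal/mol. Tried on its own members, each left out in turn, the median of the others misses the calculated barrier by 3.7 kcal/mol on the mean; 33% of these estimates lie within two kcal/mol. Left out in its turn, this reaction is given 16.7 kcal/mol. Its calculated barrier is 14.4 kcal/mol. Against the card's middle eight tenths this barrier lies inside the span. The estimate missed by 2.3 kcal/mol, too high; that is smaller than the card's mean error of 3.7 kcal/mol. At the saddle point, for C1-C6 eight of ten of the card's reactions have 1.65 Å to 2.11 Å, the card estimates 1.91 Å, and the calculation gives 1.79 Å; for C8-O2 eight of ten of the card's reactions have 2.09 Å to 2.48 Å, the card estimates 2.35 Å, and the calculation gives 2.78 Å. The saddle point is early, judged by how far the bond changes have come.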